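I begin with molecule A: `c1c(-c2cccc3n2n[c:5]([N:6]([CH3:4])[C:3]([CH:1]2CC2)=[O:2])n3)ccc(OC)c1`. I start at the methoxy end and cross the benzene ring to a fused pair of rings. There a six-membered ring shares a nitrogen with a five-membered ring that holds three nitrogens in all. C5 sits in that five-membered ring, between two of those nitrogens. From C5 I step out to N6. N6 carries the methyl carbon C4 and the carbonyl carbon C3. C3 holds O2 and, through C1, a cyclopropane ring.

Both energies and geometries were obtained with OrbMol v2 (a neural network potential).

Next I take molecule B: `FC(F)(F)c1c(cnc(c1)-c1nc(sn1)Nc1nccc[c:9]1[N:7]([C:10](=[O:11])C1CC1)[CH3:8])OC(C)C`. I start at the isopropoxy end, on a pyridine ring that also bears a trifluoromethyl group. That ring leads to a five-membered ring with one sulfur and two nitrogens. An amine link then joins a second pyridine ring. C9 belongs to this second ring, beside the ring carbon that holds the amine link. From C9 I step out to N7. N7 carries the methyl carbon C8 and the carbonyl carbon C10. C10 holds O11 and a cyclopropane ring.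

In each the step is a rotation about the carbon-nitrogen bond in an N-aryl amide. I compare the two moving parts. Each nitrogen bears a methyl group, a cyclopropane carbonyl group and an aromatic ring carbon. The aromatic side is where they part: C5 lies in a five-membered ring between two nitrogens, while C9 lies in a six-membered ring between two carbons, and one of those carbons holds the amine link. These molecules differ in more than the groups next to the axis.

I follow molecule A first. The side of O2 of molecule A is held by C4 in the first minimum and by C5 in the second minimum. At the transition state C3-N6 of molecule A comes to 1.45 Å; it is 1.40 Å in the first minimum and 1.39 Å in the second minimum. What else moves? A turn about C5-N6 of molecule A comes with the motion, and the group joined through C3-C1 of molecule A turns as well. The potential was trained to match ωB97M-V with def2-TZVPD. Now I turn to the energies. Barriers start from the starting minimum, in gas-phase electronic energy. I find a saddle point 10.4 kcal/mol above the start for molecule A. A single starting conformer stands behind each barrier. The second minimum of molecule A sits 6.6 kcal/mol above the first.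

I go over to the second amide. C8 and C9 of molecule B trade places: C8 is on the side of O11 in the first minimum, C9 in the second minimum. At the transition state C10-N7 of molecule B comes to 1.45 Å; it is 1.38 Å in the first minimum and 1.38 Å in the second minimum. I read off a barrier of 15.8 kcal/mol for molecule B. The end of molecule B lies 1.0 kcal/mol above the start. Each molecule has one computed saddle point here, and more may exist. I set the two results side by side. Molecule B has the higher barrier, 5.4 kcal/mol above that of molecule A.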